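In `COCc1cccc([C:3]#[N+:2][S-:7])c1.[CH:4]#[CH:9]>>COCc1cccc(-[c:3]2[n:2][s:7][cH:9][cH:4]2)c1`, two bonds have to be made. C3-C4 joins the carbon that carries the benzene ring to one alkyne carbon, and S7-C9 joins the sulfur to the other alkyne carbon. Neither partner is drawn as losing an atom. C3-N2 and C4-C9 are drawn as triple bonds on the left, and both stand as ring bonds on the right. On the left, N2 bears a formal positive charge and S7 a formal negative charge. The product ring has five atoms: C3, N2, S7, C9 and C4. The methoxymethyl group on the benzene ring carries no label.

The step drawn here, read from left to right, is a 1,3-dipolar cycloaddition of a nitrile sulfide to an alkyne.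

Where do the structures behind the energies come from? The saddle point and the minima on both sides were optimised at B3LYP-D3(BJ)/def2-SVP, and each further level named here is a single point on those geometries. Three questions are open. How high is the barrier at each level? What is the reaction energy at each level? How far does each level stand from the geometry's own level?

Start with the barrier. For the energies, unless something else is named, an energy here is an electronic energy at B3LYP-D3(BJ)/def2-SVP in the gas phase, and a barrier is counted from the separated molecules. The geometry's own level gives a 6.3 kcal/mol barrier in electronic energy above the separated molecules at B3LYP-D3(BJ)/def2-SVP in the gas phase. The other level on that basis set gives a 5.6 kcal/mol barrier in electronic energy above the separated molecules at PBE0-D3(BJ)/def2-SVP//B3LYP-D3(BJ)/def2-SVP in the gas phase. A third functional enters with an 11.2 kcal/mol barrier in electronic energy above the separated molecules at M06-2X/6-311+G(d,p)//B3LYP-D3(BJ)/def2-SVP in the gas phase. Its companion level, with another basis set, comes out at an 11.7 kcal/mol barrier in electronic energy above the separated molecules at M06-2X/def2-TZVP//B3LYP-D3(BJ)/def2-SVP in the gas phase. The series closes with an 11.8 kcal/mol barrier in electronic energy above the separated molecules at ωB97X-D/def2-TZVP//B3LYP-D3(BJ)/def2-SVP in the gas phase.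

What separates the two ends of the step? The geometry's own level has a -82.6 kcal/mol reaction energy in electronic energy between the separate, relaxed molecules of the two sides at B3LYP-D3(BJ)/def2-SVP in the gas phase. Its partner on that basis set has a -93.4 kcal/mol reaction energy in electronic energy between the separate, relaxed molecules of the two sides at PBE0-D3(BJ)/def2-SVP//B3LYP-D3(BJ)/def2-SVP in the gas phase. The third functional brings a -80.5 kcal/mol reaction energy in electronic energy between the separate, relaxed molecules of the two sides at M06-2X/6-311+G(d,p)//B3LYP-D3(BJ)/def2-SVP in the gas phase. Its companion level brings a -82.3 kcal/mol reaction energy in electronic energy between the separate, relaxed molecules of the two sides at M06-2X/def2-TZVP//B3LYP-D3(BJ)/def2-SVP in the gas phase. The series closes with a -87.0 kcal/mol reaction energy in electronic energy between the separate, relaxed molecules of the two sides at ωB97X-D/def2-TZVP//B3LYP-D3(BJ)/def2-SVP in the gas phase.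

That leaves the distance of each level from the geometry's own, for the barrier of this one saddle point. Take the levels in the order used above. For the partner on the shared basis set, going from B3LYP-D3(BJ)/def2-SVP to PBE0-D3(BJ)/def2-SVP//B3LYP-D3(BJ)/def2-SVP, in electronic energy in the gas phase, moves the barrier, counted from the separated molecules, by 0.7 kcal/mol, which counts as about the same. For the third functional, going from B3LYP-D3(BJ)/def2-SVP to M06-2X/6-311+G(d,p)//B3LYP-D3(BJ)/def2-SVP, in electronic energy in the gas phase, raises the barrier, counted from the separated molecules, by 4.9 kcal/mol. For its companion level, going from B3LYP-D3(BJ)/def2-SVP to M06-2X/def2-TZVP//B3LYP-D3(BJ)/def2-SVP, in electronic energy in the gas phase, raises the barrier, counted from the separated molecules, by 5.4 kcal/mol. For the close of the series, going from B3LYP-D3(BJ)/def2-SVP to ωB97X-D/def2-TZVP//B3LYP-D3(BJ)/def2-SVP, in electronic energy in the gas phase, raises the barrier, counted from the separated molecules, by 5.5 kcal/mol.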